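The two reactants are drawn as `CO[C:4](=[CH2:9])[O:1][CH2:6][C:2](c1ccncc1)=[CH2:3]` and `CNC(=O)[C:2]([CH2:6][O:1][C:4](OC)=[CH2:9])=[CH2:3]`. In both, C4 carries a methoxy group, O1 and the methylene end C9. O1 is joined to C6, C6 to C2, and C2 is doubly bonded to C3. The two differ in one place: C2 bears a 4-pyridyl ring in the first and a methylcarbamoyl group in the second.

What happens to these atoms is drawn in `CO[C:4](=[CH2:9])[O:1][CH2:6][C:2](c1ccncc1)=[CH2:3]>>CO[C:4]([CH2:9][CH2:3][C:2](c1ccncc1)=[CH2:6])=[O:1]`. C9-C3 forms and O1-C6 breaks. The reacting atoms C9, C4, O1, C6, C2 and C3 form a ring of six atoms, a chair at the transition state of each member. The varied group therefore sits on a ring atom that neither forms nor breaks a bond, and that atom stands next to both C3 and C6.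

What should such a group do? The forecaster reasoned that the departing oxygen would leave partial positive character on C3 and C6. It reasoned that a group withdrawing electrons from C2 would stabilise the transition state relative to the reactant. It judged that a carbonyl attached directly to C2 would withdraw more strongly than a pyridyl ring. The forecaster expected the methylcarbamoyl member to have the lower barrier, and it guessed a size for the gap.

Throughout, the level is ωB97M-V/def2-TZVP//B3LYP-D3(BJ)/def2-SVP in the gas phase, the energies are given in electronic energy and a barrier is counted from the reactant at its lowest located minimum, unless something else is named. The blind forecast that the methylcarbamoyl member would have the lower barrier holds: the barrier in electronic energy above the reactant at its lowest located minimum at ωB97M-V/def2-TZVP//B3LYP-D3(BJ)/def2-SVP in the gas phase for the methylcarbamoyl member, 22.7 kcal/mol, is lower than that for the 4-pyridyl member, 23.9 kcal/mol. On the size of the gap, the blind forecast of 1.5 kcal/mol for the gap by which the methylcarbamoyl member would lie below the other, both barriers taken in electronic energy above the reactant at its lowest located minimum at ωB97M-V/def2-TZVP//B3LYP-D3(BJ)/def2-SVP in the gas phase, came out 0.3 kcal/mol too large, which counts as a hit.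

How far apart do the two members stand? In the calculation, the barrier in electronic energy above the reactant at its lowest located minimum at ωB97M-V/def2-TZVP//B3LYP-D3(BJ)/def2-SVP in the gas phase of the methylcarbamoyl member lies 1.2 kcal/mol below that of the 4-pyridyl member.

What do the optimised structures show at C3, next to the varied position? There the new partner is C9, and C9-C3 at the transition state of the methylcarbamoyl member, 2.47 Å, is longer than that bond at the transition state of the 4-pyridyl member, 2.33 Å.

On the other side of C2 stands C6, with its bond to O1. O1-C6 at the transition state of the 4-pyridyl member, 1.77 Å, is shorter than that bond at the transition state of the methylcarbamoyl member, 1.84 Å.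

The next question concerns bond orders, and by bond order is meant the Wiberg bond order in the IAO basis, at B3LYP-D3(BJ)/def2-SVP. How far have the two bonds come? The mean share of their change in bond order that the two forming and breaking bonds have made at the transition state of the 4-pyridyl member, 36%, and that at the transition state of the methylcarbamoyl member, 36%, are about the same. Along the path, the transition state is early in both members.

How evenly do the two bonds change? The synchronicity at the transition state of the 4-pyridyl member, 0.88, is larger than that at the transition state of the methylcarbamoyl member, 0.74. Within the second member, at the transition state of the methylcarbamoyl member, C9-C3 is less advanced than O1-C6.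

Where does the step end? The reaction energy in electronic energy between the reactant and the product, each at its lowest located minimum at ωB97M-V/def2-TZVP//B3LYP-D3(BJ)/def2-SVP in the gas phase for the 4-pyridyl member, -37.2 kcal/mol, and that for the methylcarbamoyl member, -37.4 kcal/mol, are about the same.

Does the O1-C6 distance at the transition state go along with the barrier here?

In this pair the lower barrier in electronic energy above the reactant at its lowest located minimum at ωB97M-V/def2-TZVP//B3LYP-D3(BJ)/def2-SVP in the gas phase goes with the longer O1-C6 distance at the transition state.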